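In `O=[C:4]1[O:9][C@@H:3]2[CH:11]=[CH:8][C@@:7]1(F)[C:1](c1ccc(C(F)(F)F)cc1)=[CH:2]2>>O=[C:4]=[O:9].FC(F)(F)c1ccc(-[c:1]2[c:7](F)[cH:8][cH:11][cH:3][cH:2]2)cc1`, the molecule on the left carries a fluorine on C7, and right next to it C1 bears an aryl ring with a trifluoromethyl group. C3 holds a hydrogen and the ring oxygen O9. C4 is the carbonyl carbon, joined to both C7 and O9. C1-C2 and C8-C11 are the drawn double bonds; C2 links C1 to C3, while C11 and C8 link C3 to C7.

As drawn, from left to right, this step is a retro-Diels-Alder loss of carbon dioxide from the bicyclic adduct of a 2-pyrone and an alkyne.

Two bonds break, C7-C4 and C3-O9, and C4 leaves with O9 as carbon dioxide. C7, C1, C2, C3, C11 and C8 stay joined and make up the new benzene ring on the right.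

The forecaster reasoned that both bonds would go in a single pericyclic event with no intermediate, so the path should run in one stage. The forecaster thought that trading the bicycle for a benzene ring and carbon dioxide should release a great deal of energy. It reasoned that so favourable a step should have an early transition state. The two bonds should differ, in the forecaster's view. It argued that electron deficiency at C3 would spread into the C1-C2 double bond and on into the aryl ring. It thought that the fluorine on C7 would make positive character there less comfortable, so that C7-C4 should lag and C3-O9 should change before it. It expected the fluorine and the aryl group to lower the barrier somewhat below that of the unsubstituted parent.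

Now the path itself. What follows is electronic energy at B3LYP-D3(BJ)/def2-SVP in the gas phase wherever nothing else is named, with each barrier counted from the minimum at the reactant end of the path. Throughout, the bond orders are of Wiberg's kind, in the IAO basis.

How many stages does the path have? The blind forecast that the path would run in one stage holds: the path has a single stage.

Take C7-C4 and C3-O9 on the way up: 5% into the stretch of the path in which the bonds change, the electronic energy at B3LYP-D3(BJ)/def2-SVP in the gas phase stands at 4.4 kcal/mol above the minimum at the reactant end of the path; C7-C4 is 1.59 Å long (bond order 0.83), C3-O9 is 1.62 Å long (0.78).

Where does the transition state lie? The transition state comes at 34% of the stretch of the path in which the bonds change. On the position of this saddle point, the blind forecast that the transition state would be early holds: the two breaking bonds have made 37% of their change in bond order at the transition state, on average: by that measure (under 40% early, over 60% late) it is early; where it lies on the way, in per cent of the stretch, is another measure.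

How high is it? The calculation gives a 17.3 kcal/mol barrier in electronic energy above the minimum at the reactant end of the path at ωB97M-V/def2-TZVP//B3LYP-D3(BJ)/def2-SVP in the gas phase. Next to it stands a 12.4 kcal/mol barrier in electronic energy above the minimum at the reactant end of the path at B3LYP-D3(BJ)/def2-SVP in the gas phase. The blind forecast of 26.0 kcal/mol for the barrier in electronic energy above the minimum at the reactant end of the path at B3LYP-D3(BJ)/def2-SVP in the gas phase was 13.6 kcal/mol too high.

Do C3-O9 and C7-C4 change together or one after the other? C3-O9 is further along than C7-C4 at the transition state. C3-O9 reaches half of its change at 35% of the stretch of the path in which the bonds change, and C7-C4 reaches half of its change at 50% of that stretch. As to timing, the blind forecast that C3-O9 would change before C7-C4 along the path has the numbers leaning for it: they put C3-O9 ahead, though not by enough on every measure for a firm call.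

Now C7-C4 and C3-O9 once more, on the far side of the saddle point: 77% into the stretch of the path in which the bonds change, the electronic energy at B3LYP-D3(BJ)/def2-SVP in the gas phase stands at 11.5 kcal/mol below the minimum at the reactant end of the path; C7-C4 is 2.15 Å long (bond order 0.17), C3-O9 is 2.22 Å long (0.07).

The point at 77% of that stretch is not the path's end: its energy stands 44.4 kcal/mol above the minimum at the product end of the path. The step has a reaction energy of -55.9 kcal/mol in electronic energy between the minima at the two ends of the path at B3LYP-D3(BJ)/def2-SVP in the gas phase.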